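I begin with the step as drawn: `CS(=O)(=O)[N:3]=[N+:6]=[N-:9].O=C1OCC[C:4]1=[CH2:2]>>CS(=O)(=O)[N:3]1[N:6]=[N:9][CH2:2][C@:4]12CCOC2=O`. N3 carries the methanesulfonyl group. N6 is the central azide nitrogen, with a formal plus charge, and N9 is the terminal one, with a formal minus charge. On the other partner, C4 is a ring carbon, and it sits right beside the carbonyl carbon of the ester group. The ring has five atoms. C2 is a plain methylene end, joined to C4 by the double bond. Two bonds form: N3-C4 and N9-C2. C4-C2 drops to a single bond. N3-N6 drops to a single bond too. N3, N6, N9, C2 and C4 make a new ring of five atoms, so C4 ends up in two rings.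

The step drawn here, read from left to right, is a 1,3-dipolar cycloaddition of an azide to an alkene.

What do I need to know now? How high is the barrier? What happens to that number when I change the kind of energy? What happens when I change the level and keep the geometries?

I fix my convention here: energies are given in electronic energy at ωB97M-V/def2-TZVP//B3LYP-D3(BJ)/def2-SVP in the gas phase and a barrier is counted from the separated molecules, unless something else is named. Bare electronic energy gives me a 15.5 kcal/mol barrier at ωB97M-V/def2-TZVP//B3LYP-D3(BJ)/def2-SVP in the gas phase, in electronic energy, above the separated molecules.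

Now I walk through the kinds of energy. With zero-point energy I have a 16.8 kcal/mol barrier at ωB97M-V/def2-TZVP//B3LYP-D3(BJ)/def2-SVP in the gas phase, in electronic energy with zero-point energy, above the separated molecules. Enthalpy comes next, as a 16.1 kcal/mol barrier at ωB97M-V/def2-TZVP//B3LYP-D3(BJ)/def2-SVP in the gas phase, in enthalpy, above the separated molecules. Free energy is the next stop, and there I land on a 30.9 kcal/mol barrier at ωB97M-V/def2-TZVP//B3LYP-D3(BJ)/def2-SVP in the gas phase, in free energy (harmonic, 1 atm), above the separated molecules.

The entropy can be handled another way. Grimme's treatment of low modes places the entropy of each vibration between that of a harmonic oscillator and that of a free rotor, closer to the rotor the softer the vibration, while zero-point energy and enthalpy stay harmonic. That treatment brings me to a 31.1 kcal/mol barrier at ωB97M-V/def2-TZVP//B3LYP-D3(BJ)/def2-SVP in the gas phase, in free energy (low modes after Grimme, 1 atm), above the separated molecules.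

The standard state is my last switch. The harmonic treatment now gives a 29.0 kcal/mol barrier at ωB97M-V/def2-TZVP//B3LYP-D3(BJ)/def2-SVP in the gas phase, in free energy (harmonic, 1 M), above the separated molecules. The treatment after Grimme gives a 29.2 kcal/mol barrier at ωB97M-V/def2-TZVP//B3LYP-D3(BJ)/def2-SVP in the gas phase, in free energy (low modes after Grimme, 1 M), above the separated molecules.

Now I go back to electronic energy and change the method alone. Side by side, keeping the structures of the saddle point and of the minima on both sides as B3LYP-D3(BJ)/def2-SVP gave them, the barrier in electronic energy above the separated molecules in the gas phase is 6.6 kcal/mol at B3LYP-D3(BJ)/def2-SVP, 18.3 kcal/mol at M06-2X/def2-TZVP, 6.7 kcal/mol at PBE0-D3(BJ)/def2-SVP, 12.1 kcal/mol at ωB97X-D/def2-SVP and 15.5 kcal/mol at ωB97M-V/def2-TZVP. I take the swaps one at a time. To begin, from B3LYP-D3(BJ)/def2-SVP to PBE0-D3(BJ)/def2-SVP//B3LYP-D3(BJ)/def2-SVP the barrier, counted from the separated molecules, moves by 0.1 kcal/mol: the two values count as about the same; both barriers are in electronic energy in the gas phase. Next, from B3LYP-D3(BJ)/def2-SVP to ωB97X-D/def2-SVP//B3LYP-D3(BJ)/def2-SVP the barrier, counted from the separated molecules, rises by 5.5 kcal/mol; both barriers are in electronic energy in the gas phase. Then, from B3LYP-D3(BJ)/def2-SVP to M06-2X/def2-TZVP//B3LYP-D3(BJ)/def2-SVP the barrier, counted from the separated molecules, rises by 11.7 kcal/mol; both barriers are in electronic energy in the gas phase.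

Where does the step lead? The path ends with a reaction energy of -15.9 kcal/mol at B3LYP-D3(BJ)/def2-SVP in the gas phase, in electronic energy, between the minima at the two ends of the path. The calculation also has a reaction energy of -20.4 kcal/mol at ωB97M-V/def2-TZVP//B3LYP-D3(BJ)/def2-SVP in the gas phase, in electronic energy, between the minima at the two ends of the path.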